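Bonds to track in `Fc1ccc(/[CH:1]=[CH:3]/[CH2:9][B:2](Cl)Cl)cc1>>Fc1ccc([C@@H:1]([CH:3]=[CH2:9])[B:2](Cl)Cl)cc1`: B2-C1 forms and B2-C9 breaks, the boron B2 moving from carbon C9 to carbon C1 at the other end of a three-carbon chain. Now the reactant, a neutral organoborane. B2 carries two chlorines, and its third bond goes to C9, a methylene carbon with two hydrogens. C9 is joined to C3, and C3 is joined to C1 by a double bond drawn trans, with C9 on one end and a fluorophenyl ring on the other. C3 and C1 each hold one hydrogen. The ring on C1 is a benzene ring, and its fluorine stands para to C1. Along the chain, C3-C1 drops to a single bond and C9-C3 rises to a double bond. New in the product: C1 now bears B2, the fluorophenyl ring, one hydrogen and C3, four different groups drawn in one configuration, and C9 is the methylene end of a new vinyl group on C1.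

This reaction's class has a card (a summary in numbers, counted over reactions of one class), which rests on 32 reactions of our own computing; each is, as drawn, a 1,3-borotropic shift of an allylboron compound; these reactions all start from an allyldichloroborane with an (E) group on the far end carbon of the allyl part. Energies are electronic energies at ωB97M-V/def2-TZVP//B3LYP-D3(BJ)/def2-SVP in the gas phase; a barrier counts from the minimum at the reactant end of the path. On the card the middle eight tenths of the barriers run from 21.0 kcal/mol to 25.6 kcal/mol, around a median of 22.5 kcal/mol. Estimating each member by the median of all the others gives a mean absolute error of 1.3 kcal/mol, and 84% of the members come out within two kcal/mol. For this reaction, left out of the count, the card says 22.5 kcal/mol. Computed for this reaction itself, the barrier is 22.4 kcal/mol. This reaction's barrier falls inside the span of eight of ten of the card's barriers. The estimate missed by 0.1 kcal/mol, too high; that is smaller than the card's mean error of 1.3 kcal/mol. At the saddle point, for B2-C1 eight of ten of the card's reactions have 1.73 Å to 1.77 Å, the card estimates 1.76 Å, and the calculation gives 1.75 Å; for B2-C9 eight of ten of the card's reactions have 1.85 Å to 1.92 Å, the card estimates 1.89 Å, and the calculation gives 1.90 Å.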